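Question: how closely can the barrier of `C[NH:3][NH:5][CH:7](O)[CH2:9]C>>C/[N:3]=[NH+:5]/[CH-:7]O.C[CH3:9]` be estimated from reactions that change the same bonds, and where does the calculation of the case itself land?

Begin with the bonds. In the reactant `C[NH:3][NH:5][CH:7](O)[CH2:9]C` the hydrogen H3 sits on N3, and N3 is bonded to N5, which in turn carries C7. C7 bears a hydroxyl group and the ethyl group that starts at C9. The products are `C/[N:3]=[NH+:5]/[CH-:7]O` and `C[CH3:9]`. To get from one drawing to the other, N3-H3 breaks, C7-C9 breaks, and C9-H3 forms, so the ethyl group leaves with the hydrogen of N3 as ethane, while N3-N5 goes from a single to a double bond. What stays is drawn with a positive formal charge on N5 and a negative one on C7. Which other reactions change the same bonds?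

The class is defined by the bonds that form, break and change their bond order (C9-H3 forms, C7-C9 and N3-H3 break, and C7-N5 changes its computed bond order, though it is drawn as a single bond on both sides), by one reactant molecule and by the RGD1 data set, computed anew at B3LYP-D3(BJ)/def2-SVP; nothing else is shared by rule. The numbers of the class are counted over 30 of the reactions of this class from the RGD1 data set that we have computed anew, each with a path of our own that joins its two ends.

An energy scale has to be fixed now: unless something else is named, an energy here is an electronic energy at ωB97M-V/def2-TZVP on geometries from B3LYP-D3(BJ)/def2-SVP in the gas phase, and a barrier is counted from the minimum at the reactant end of the path.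

How close does such a card come when it is tested on its own entries? The test over them gives a mean absolute error of 8.5 kcal/mol for the card's own estimate of the barrier in electronic energy (the median of the other members), each member left out in turn.

What is the anchor? The counted reactions have a median barrier of the class of 74.1 kcal/mol in electronic energy above the minimum at the reactant end of the path. Toward the upper end of the spread stands a 90th-percentile barrier of the class of 92.6 kcal/mol.

What does this give for the present case, which was set aside for the purpose? Here the class card's estimate of 74.3 kcal/mol for the barrier in electronic energy above the minimum at the reactant end of the path at ωB97M-V/def2-TZVP//B3LYP-D3(BJ)/def2-SVP in the gas phase, made without this reaction, came out 3.0 kcal/mol too high.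

Now the case itself. The optimised path of this reaction has a barrier of 71.3 kcal/mol in electronic energy above the minimum at the reactant end of the path at ωB97M-V/def2-TZVP//B3LYP-D3(BJ)/def2-SVP in the gas phase. From end to end of the same path the result is a reaction energy of 29.3 kcal/mol in electronic energy between the minima at the two ends of the path at ωB97M-V/def2-TZVP//B3LYP-D3(BJ)/def2-SVP in the gas phase. As to where on the path the top lies, the saddle point is central.

The lengths remain. How stretched is the bond from nitrogen to hydrogen where the counted reactions pass their saddle points? The spread runs from a 10th-percentile N3-H3 length of 1.21 Å at the transition states of the class through a median N3-H3 length of 1.27 Å to a 90th-percentile N3-H3 length of 1.40 Å. For the carbon-carbon bond the card has a 10th-percentile C7-C9 length of 2.13 Å.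

The same procedure that estimated the barrier also estimates the three lengths of this reaction. For the bond to nitrogen, the class card's estimate of 1.27 Å for N3-H3 at the transition state, made without this reaction, came out 0.03 Å too long. For the bond between the two carbon atoms, the class card's estimate of 2.46 Å for C7-C9 at the transition state, made without this reaction, came out 0.01 Å too short. For the bond by which ethane is completed, the class card's estimate of 1.44 Å for C9-H3 at the transition state, made without this reaction, came out 0.05 Å too short. The saddle point of the case itself shows C9-H3 at 1.49 Å and C7-C9 at 2.47 Å and N3-H3 at 1.24 Å at the transition state.

Lengths of different kinds of bond say nothing directly on progress, and bond orders serve for that: the bond orders are of Wiberg's kind, in the IAO basis, at B3LYP-D3(BJ)/def2-SVP. How do the two bonds to H3 stand to one another? By this count, N3-H3 and C9-H3 are about equally far along at the transition state. And of the two bonds that are given up, at the transition state, N3-H3 is less advanced than C7-C9.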